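Question: what happens to the barrier of a hydrogen transfer that splits one molecule into two between two kinds of calculation, where does this step stand among steps of its class, and what is to be allowed for on a next step of that class?

In `[H]/N=[C:5](/N)[CH:4](N)/[C:7](C)=[CH:6]\[CH3:2]`, C5 is the carbon of an amidine group: it carries a doubly bonded imino nitrogen with one hydrogen and a singly bonded amino group, and its third neighbour is C4. C4 carries one hydrogen and a second amino group and stands between C5 and the alkene carbon C7. C7 carries a methyl group and is double-bonded to C6. C6 carries one hydrogen and the methyl carbon C2, and H2 is one of the three hydrogens on C2. The molecule has no ring. The step as drawn is `[H]/N=[C:5](/N)[CH:4](N)/[C:7](C)=[CH:6]\[CH3:2]>>C/[C:7]([CH:6]=[CH2:2])=[CH:4]/N.[H]/N=[CH:5]/N`. What is called its class here: steps of two public data sets, computed anew, whose bonds form, break and change in order between the same elements and in the same pattern as this one's.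

One molecule enters the step and two leave it. C2-H2 breaks and C5-H2 forms, so H2 passes from the methyl carbon to the amidine carbon. C4-C5 breaks in the same step, and this cuts the amidine carbon from the chain. Along the chain, C2-C6 rises to a double bond, C7-C6 drops to a single bond, and C4-C7 rises to a double bond. At the saddle point the reacting atoms H2, C2, C6, C7, C4 and C5 form a ring of six atoms. The product `[CH2:2]=[CH:6]/[C:7](C)=[CH:4]\N` is a diene with new double bonds at C2-C6 and C4-C7, a methylene end at C2, and C4 bearing one hydrogen and its amino group. The product `[H]/N=[CH:5]/N` is formamidine, where C5 now bears the former H2 in place of C4.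

Geometries from B3LYP-D3(BJ)/def2-SVP; on them electronic energies in the gas phase, barriers from the minimum at the reactant end of the path. Between M06-2X/def2-TZVP and ωB97M-V/def2-TZVP this step's barrier moves by +1.7 kcal/mol: from 68.9 kcal/mol to 70.6 kcal/mol. The class's own record, 30 steps computed alike: a median move of +1.0 kcal/mol, eight of ten from +0.4 kcal/mol to +1.8 kcal/mol: this step lies inside that span. The barrier at M06-2X/def2-TZVP with the class's median added came within 0.8 kcal/mol of the barrier at ωB97M-V/def2-TZVP in eight of ten or more of these steps: allow for as much on a next step of the class. On this step itself 68.9 kcal/mol with the median added gives 69.9 kcal/mol, 0.7 kcal/mol from the 70.6 kcal/mol at ωB97M-V/def2-TZVP: within that allowance; with nothing added the two barriers lie 1.7 kcal/mol apart; this step is itself among the 30 steps counted.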